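In `N#CC[N:7]=[N+:8]=[N-:6].COC(=O)C[C:5]#[C:4]C>>COC(=O)C[c:5]1[n:6][n:8][n:7](CC#N)[c:4]1C`, each partner carries a functional group one methylene away from a reacting atom: a methylene links N7 of the azide `N#CC[N:7]=[N+:8]=[N-:6]` to a cyano group, and a methylene links C5 of the alkyne `C[C:4]#[C:5]CC(=O)OC` to a methyl ester group, while C4, at the other end of the triple bond, bears a methyl group. As drawn, from left to right, this step is a 1,3-dipolar cycloaddition of an azide to an alkyne. The azide is a chain of three nitrogens, N7, N8 and N6, drawn with a formal positive charge on N8 and a formal negative charge on the terminal N6. The product `COC(=O)C[c:5]1[n:6][n:8][n:7](CC#N)[c:4]1C` is a triazole, a five-membered ring of two carbons and three nitrogens. Two bonds are new on the product side: N7-C4 forms, and N6-C5 forms. Gone from the drawing are the triple bond between C4 and C5, the azide's cumulated double bonds and its two formal charges. As drawn, the methyl group on C4 stands next to N7, which carries the cyanomethyl group, and the methylene on C5 that leads to the ester group stands next to N6. N6 and N8 carry no substituent in the product. A reaction energy is the difference between the separate, relaxed molecules of the two sides; only the level of the energy changes: the geometries are those of B3LYP-D3(BJ)/def2-SVP; all energies are electronic energies in the gas phase. This step's reaction energy is -68.8 kcal/mol at B3LYP/def2-SVP and -76.7 kcal/mol at B3LYP-D3(BJ)/def2-SVP; that is a shift of -7.9 kcal/mol. Within the class, over 427 counted steps, the shift has its median at -6.7 kcal/mol; -8.2 kcal/mol to -5.3 kcal/mol holds eight of ten; this step is among those counted and lies inside that span. For a further step of this class, take 6.7 kcal/mol off the value at B3LYP/def2-SVP, and the result estimates its reaction energy at B3LYP-D3(BJ)/def2-SVP, allowing 1.5 kcal/mol, that span's farthest reach from its median; such a margin covers the move from one level to the other and says nothing of the error left at the second. This step by the rule: -68.8 kcal/mol less 6.7 kcal/mol comes to -75.5 kcal/mol; the calculation at B3LYP-D3(BJ)/def2-SVP has -76.7 kcal/mol; 1.2 kcal/mol apart, inside the margin.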